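Which bonds change in this step, and what barrier belongs to it? The structures as drawn, `Br[c:3]1[cH:8][cH:7]o[cH:6]1.c1ccc([C:4](c2ccccc2)=[S:5])cc1>>Br[C:3]1=[CH:8][C@H:7]2O[C@@H:6]1[C:4](c1ccccc1)(c1ccccc1)[S:5]2`, carry a bromine on C3 of the furan, the ring carbon next to the reacting atom C6, and two phenyl groups on C4, the thiocarbonyl carbon. The step drawn here, read from left to right, is a hetero-Diels-Alder reaction of a diene with a thiocarbonyl compound. The furan ring has five members: the oxygen, C6, C3, C8 and C7. C6 and C7 are the two carbons bonded to the oxygen, and each bears one hydrogen. C8 bears one hydrogen too and stands between C3 and C7. The thiocarbonyl partner is thiobenzophenone, and its double bond is C4-S5, with the sulfur S5 bearing nothing else. Two bonds form: C6-C4 forms between the furan carbon beside C3 and the thiocarbonyl carbon, and C7-S5 forms between the other furan carbon bonded to oxygen and the sulfur. C4-S5 drops to a single bond. In the furan ring, C6-C3 and C8-C7 each drop to a single bond, and C3-C8 rises to a double bond, which now carries the bromine at C3. The product holds a new six-membered ring of C6, C3, C8, C7, S5 and C4, with the oxygen bridging C6 and C7. C6 now bears C4, C7 bears S5, and C4 is a saturated carbon carrying its two phenyl groups, C6 and S5. Electronic energies in the gas phase, barriers from the separated molecules; both levels on geometries from B3LYP-D3(BJ)/def2-SVP. At M06-2X/def2-TZVP this step's barrier is 15.9 kcal/mol, at ωB97M-V/def2-TZVP 14.8 kcal/mol: a move by -1.1 kcal/mol. The moves of 148 steps computed alike in its class have the median +0.6 kcal/mol; the middle eight tenths reach from -0.5 kcal/mol to +1.2 kcal/mol: this step lies under the lower end of that span. A median move of +0.6 kcal/mol is less than the scatter around it: the allowance counts for more than the median; take what M06-2X/def2-TZVP gives for the barrier of a next step computed alike, add the class's median, and the result estimates the ωB97M-V/def2-TZVP barrier within an allowance of 1.1 kcal/mol: no fewer than eight of ten counted steps lay within the allowance. Before anything is added, this step's two barriers stand 1.1 kcal/mol apart; the sum with the median is 16.5 kcal/mol, 1.7 kcal/mol the distance left: outside the allowance; on this step the median added makes the miss larger, not smaller. This step belongs to the 148 steps counted.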